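Take out the two drawings and look at them with me. The furan `Br[c:3]1[cH:6][cH:4]o[cH:9]1` is the same in both reactions: C4 and C9 flank its oxygen, and the bromine stands on C3, next to C9. Its partner is `O=C/[CH:1]=[CH:5]/C(F)(F)F` in one reaction and `CO/[CH:5]=[CH:1]/C=O` in the other. In both partners the aldehyde group stands on C1, and the group that varies stands on C5. What has been changed, then? A trifluoromethyl group has been swapped for a methoxy group, directly on an atom that gains a bond. You can see that C4-C1 and C9-C5 are the two bonds that form, and in both members the reacting atoms make a ring of six atoms at an endo transition state, with the aldehyde carbonyl s-cis to the reacting double bond beside it.

What should such a swap do? The forecaster reasoned that the barrier would depend on how strongly the partner pulled electron density out of the furan. The forecaster argued that the methoxy oxygen would donate its lone pair through the double bond into the carbonyl and would raise the partner's empty orbital. It reasoned that the trifluoromethyl group would lower that orbital and would cooperate with the aldehyde. The forecaster expected the trifluoromethyl member to have the lower barrier by a clear gap.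

Now the energies. What follows is electronic energy at ωB97M-V/def2-TZVP on geometries from B3LYP-D3(BJ)/def2-SVP in the gas phase wherever nothing else is named, with each barrier counted from the separated molecules. On the order of the two members, the blind forecast that the trifluoromethyl member would have the lower barrier holds: the barrier in electronic energy above the separated molecules at ωB97M-V/def2-TZVP//B3LYP-D3(BJ)/def2-SVP in the gas phase for the methoxy member, 25.8 kcal/mol, is higher than that for the trifluoromethyl member, 14.0 kcal/mol. The blind forecast of 5.0 kcal/mol for the gap by which the trifluoromethyl member would lie below the other, both barriers taken in electronic energy above the separated molecules at ωB97M-V/def2-TZVP//B3LYP-D3(BJ)/def2-SVP in the gas phase, came out 6.8 kcal/mol too small. Put as one figure, the barrier in electronic energy above the separated molecules at ωB97M-V/def2-TZVP//B3LYP-D3(BJ)/def2-SVP in the gas phase of the methoxy member lies 11.8 kcal/mol above that of the trifluoromethyl member.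

Now look at each transition state in turn. The changed group stands on C5. The next bond to ask about is C9-C5. How long is it in each member? C9-C5 at the transition state of the methoxy member, 1.81 Å, is shorter than that bond at the transition state of the trifluoromethyl member, 1.93 Å. By bond order is meant the Wiberg bond order in the IAO basis, at B3LYP-D3(BJ)/def2-SVP. And how far has this bond come? The share of its change in bond order that C9-C5 has made at the transition state of the methoxy member, 68%, is larger than that at the transition state of the trifluoromethyl member, 56%.

Then you turn to the other new bond, C4-C1, at the carbon that carries the aldehyde. How far has it come? The share of its change in bond order that C4-C1 has made at the transition state of the trifluoromethyl member, 26%, is smaller than that at the transition state of the methoxy member, 33%. Within each member, how do the two bonds stand against each other? At the transition state of the trifluoromethyl member, C4-C1 is less advanced than C9-C5, and at the transition state of the methoxy member, C4-C1 is less advanced than C9-C5. And where on the path do the two saddle points lie? The transition state is central in both members.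

Where does the step end? The reaction energy in electronic energy between the separate, relaxed molecules of the two sides at ωB97M-V/def2-TZVP//B3LYP-D3(BJ)/def2-SVP in the gas phase for the trifluoromethyl member, -17.8 kcal/mol, is lower than that for the methoxy member, -6.8 kcal/mol.

Now back to the transition states for one last length. C4-C1 at the transition state of the methoxy member, 2.39 Å, is shorter than that bond at the transition state of the trifluoromethyl member, 2.49 Å.

Does the C4-C1 distance at the transition state go along with the barrier here?

In this pair the lower barrier in electronic energy above the separated molecules at ωB97M-V/def2-TZVP//B3LYP-D3(BJ)/def2-SVP in the gas phase goes with the longer C4-C1 distance at the transition state.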